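The case at hand is drawn as `[C@H:4]1([CH2:1]C)[CH2:5][CH2:6][CH2:3][CH2:2][C@@H:8]1[NH:7]c1nc(c(c(n1)C)[N+]([O-])=O)-n1ccnc1C`. At one end stands the methylimidazole, bonded through a ring nitrogen to a pyrimidine ring that also carries a nitro group and a methyl group. The amino nitrogen N7 on that pyrimidine leads to C8 of a saturated carbon ring, and C4, bonded to C8, bears the ethyl group through C1. No bond forms or breaks in the motion, and start and end share the same drawing. The moving part is the saturated ring itself, C4-C5-C6-C3-C2-C8. What happens here is a cyclohexane ring moving out of its chair. In the chair, C1 on C4 is equatorial and N7 on C8 is equatorial. The neural network potential OrbMol v2 produced both energies and geometries.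

The forecaster noted that the moving ring carried only the ethyl group on C4 and the amino nitrogen N7 on C8, neighbours lying trans to each other, and took the start for a strain-light chair with a single gauche contact between them. The unsubstituted ring therefore served as the baseline for both the barrier and the twist-boat minimum. At the barrier, ring atoms were pushed towards a plane and ring bonds eclipsed; flattening near C4 and C8 was mistakenly thought to squeeze the torsion between C1 and N7 (for this trans diequatorial pair the torsion would widen), but the path could place that region around C2, C3, C5 and C6, so the forecaster added only a small penalty. The twist-boat was pictured with both substituents pseudo-equatorial and staggered, the ethyl free to rotate away and the aminopyrimidine free to turn about the C8-N7 bond. The nitro group and the methylimidazole were treated as distant spectators, and the amino hydrogen was judged unable to reach the nitro group, so no hydrogen bond was gained or lost. A shift in contact between the ethyl and the aromatic ring was taken to offset most of the added strain. The forecast settled on values slightly above the parent ring.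

The ring starts as a chair and ends as a twist-boat. The total pucker of the ring is 0.57 Å in the chair, 0.59 Å at the top and 0.79 Å in the twist-boat. Energies are gas-phase electronic energy, measured from the starting form. Leaving the chair takes a climb of 11.4 kcal/mol to the saddle point. A single initial conformer stands behind the barrier. The guess for the barrier, 11.0 kcal/mol, was 0.4 kcal/mol too low. The potential was trained to match ωB97M-V in def2-TZVPD. The end lies 5.7 kcal/mol above the start. For end minus start the guess stood at 6.0 kcal/mol, 0.3 kcal/mol too high. The twist-boat in turn faces 5.7 kcal/mol for the reverse step. Other ways out of this chair, and the other chair, were not computed.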